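Look at this reaction with me: `O=C(c1ccc(C)s1)/[CH:2]=[CH:4]/C=C/c1ccc(cc1)OC.[CH:1]1C[CH:8]=[CH:7][CH:9]=1.FC(c1cc(cc(c1)NC(Nc1cc(cc(C(F)(F)F)c1)C(F)(F)F)=S)C(F)(F)F)(F)F>>c1c(ccc(c1)/C=C/[C@H:4]1[C@H:2](C(c2ccc(C)s2)=O)[C@H:8]2C[C@@H:1]1[CH:9]=[CH:7]2)OC.FC(F)(F)c1cc(C(F)(F)F)cc(c1)NC(=S)Nc1cc(cc(C(F)(F)F)c1)C(F)(F)F`. What caught the forecaster's eye? The forecaster thought that the double bond next to the ketone, between C2 and C4, would be the two-carbon partner for the cyclopentadiene. This is a Diels-Alder reaction of an unsaturated carbonyl compound with a thiourea beside it. The forecaster had the drawings, the changing bonds, the method and the questions, but no number.

Which of the two new bonds should be the shorter at the transition state? The forecaster reasoned that the ketone would polarise the reacting double bond and make C4 the main electrophilic site. It expected C4-C1 to run ahead of C2-C8 within one concerted act. The forecaster expected the diaryl thiourea to take no part in bond formation and to activate the ketone, which should increase that imbalance. The forecaster argued that the substituent on C4 would keep C4-C1 from becoming very short. So the forecaster guessed a leading bond somewhat long for its kind, and a lagging bond clearly longer but within a concerted regime.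

And how high should the barrier be? The forecaster assumed that the partners would be associated at the foot of the climb, so no favourable contact would be gained during it. The forecaster thought that substitution at C4 and conjugation would raise the barrier, while thiourea activation should reduce it. The forecaster weighed these effects against each other and guessed a barrier.

Now turn to the calculation. The neural network potential OrbMol v2 gave both geometries and energies. The potential was fitted to ωB97M-V/def2-TZVPD. A small network trained on similar steps at the potential's target DFT level corrected geometries and energies alike. The scale is gas-phase electronic energy, from the minimum on the reactant side; in that minimum the molecules form a single complex. How high is the climb, then? The computed step has a 17.3 kcal/mol barrier. The blind guess of 17.0 kcal/mol for the barrier came out 0.3 kcal/mol too low. For the step as a whole, you have a -19.5 kcal/mol reaction energy, between the path's two minima, where the products stay together as one complex. One conformer and arrangement of the partners was followed, and a lower one is not ruled out.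

Next, read the product off the drawing. C4 is bonded to C1, C2 is bonded to C8, and a double bond joins C9 and C7. The C4-C2, C1-C9 and C7-C8 bonds drop to single bonds, and the diaryl thiourea stands unchanged on both sides of the arrow. What are the new distances in the product? There you find C4-C1 at 1.57 Å at the path's product end and a C2-C8 distance of 1.57 Å at the end of the path.

GFN2-xTB gave the Wiberg bond orders. With that in hand, what do the bonds look like at the saddle point? The two forming bonds show a C4-C1 bond order of 0.38 at the saddle and a C2-C8 bond order of 0.23. The substrate's reacting double bond shows a C4-C2 bond order of 1.35. In the ring of the cyclopentadiene, you find a C1-C9 bond order of 1.42, a C9-C7 bond order of 1.40 and a C7-C8 bond order of 1.50.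

That leaves the distances at the same saddle point. The optimised structure shows C4-C1 at 2.08 Å in the transition structure. The guess of 2.10 Å for C4-C1 lay 0.02 Å too long. For the other forming bond, you read a C2-C8 distance of 2.33 Å at the transition state. The forecast of 2.60 Å for C2-C8 lay 0.27 Å too long. A hydrogen bond that is not drawn joins a hydrogen on nitrogen of the diaryl thiourea to a carbonyl oxygen at all three points. The carbonyl group on the alkene lies under the diene (endo), and the other approach is not told here.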